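Which groups sit on and next to the reacting atoms? The step is drawn as `COC(=O)[C:6](C#N)=[N+:2]=[N-:8].N#C[CH:9]=[CH2:3]>>COC(=O)[C@:6]1(C#N)[N:2]=[N:8][C@H:9](C#N)[CH2:3]1`.

As drawn, from left to right, this step is a 1,3-dipolar cycloaddition of a diazo compound to an alkene.

In the diazo compound, C6 carries a methyl ester group and a cyano group, and a double bond joins it to N2. A second double bond joins N2 to N8, at the end of the chain. N2 bears a formal plus charge and N8 a formal minus charge, and the molecule is neutral overall. In the alkene, C9 carries a cyano group and one hydrogen, and C3 is a methylene end; C3-C9 is the double bond.

Which bonds are new on the product side? Two bonds form: C6-C3 joins the diazo carbon to the methylene end, and N8-C9 joins the end nitrogen to the alkene carbon that bears the cyano group.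

Which bonds are gone? No bond breaks outright. C6-N2 drops to a single bond, and C3-C9 drops to a single bond.

What is the product? It is one molecule with a ring of five atoms, running C6, N2, N8, C9, C3. A double bond joins N2 and N8 inside the ring, and neither nitrogen bears a formal charge. The drawing gives C6 and C9 each a defined configuration.

The comparison is of electronic energies in the gas phase; one set of geometries, optimised at B3LYP-D3(BJ)/def2-SVP, serves both levels; a reaction energy is the difference between the separate, relaxed molecules of the two sides. From B3LYP-D3(BJ)/def2-SVP to B3LYP-D3(BJ)/def2-TZVP this step's reaction energy goes from -16.7 kcal/mol to -12.7 kcal/mol, a shift of +4.0 kcal/mol. Over 719 counted steps of this class, the same change of level shifts the reaction energy by +4.7 kcal/mol in the median, by +3.8 kcal/mol to +6.3 kcal/mol in eight of ten; this step, one of those counted, lies inside that span. For a further step in this class, the class's rule gives its reaction energy at B3LYP-D3(BJ)/def2-TZVP as the one at B3LYP-D3(BJ)/def2-SVP plus 4.7 kcal/mol, give or take 1.6 kcal/mol (how far the span above reaches from its median); the margin tells how well the one level can stand in for the other in this class, not how accurate either is. For this step the rule yields -16.7 kcal/mol plus 4.7 kcal/mol, that is -12.0 kcal/mol; the value computed at B3LYP-D3(BJ)/def2-TZVP is -12.7 kcal/mol; the difference, 0.7 kcal/mol, is inside the margin. This step's reaction energy is better taken from ωB97M-V/def2-TZVP, which on the same geometries gives -23.2 kcal/mol.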